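Notes to self on this step. Begin with what the forecaster could see: the two structures, the bonds that change, the level, the medium and the question. It could see no number of the calculation, so no length, energy, bond order or charge went into its reasoning.

The reaction as drawn is `FC(F)[CH2:6][OH:3].FC(F)(F)c1cccc([N:5]=[CH2:4])c1>>FC(F)[CH:6]=[O:3].FC(F)(F)c1cccc([NH:5][CH3:4])c1`. The step drawn here, read from left to right, is an uncatalysed transfer of two hydrogens from an alcohol to an imine. Partner A is `[OH:3][CH2:6]C(F)F`, which bears H3, O3, C6 and H6, and partner B is `[CH2:4]=[N:5]c1cccc(C(F)(F)F)c1`, which bears C4 and N5.

Reading the drawing atom by atom: in partner A, O3 carries H3, and C6 carries O3, H6, a second hydrogen and a carbon bearing two fluorines. In partner B, C4 is a methylene end doubly bonded to N5, and N5 sits on an aryl ring that also bears a trifluoromethyl group. On the right of the arrow, the former H3 stands on N5 and the former H6 stands on C4. Two bonds form, H6-C4 and H3-N5. Two break, H6-C6 and O3-H3. C6-O3 rises to a double bond, and C4-N5 drops to a single bond. Both moving hydrogens leave partner A and both land on partner B.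

Now the forecaster's line of thought. The forecaster pictured both hydrogens moving in one concerted event with no charged intermediate. The forecaster reasoned that H6 would go to C4 as a hydride equivalent and that H3 would go to N5 as a proton. The two fluorines near C6 should make that carbon-hydrogen bond a poorer hydride donor, which should raise the barrier. The trifluoromethyl group should lower the electron density at N5 and should make C4 a somewhat better hydride acceptor. The forecaster thought that an uncatalysed transfer of this kind would be costly because two bonds would have to break at once. The forecaster concluded with one figure for the barrier. For the geometry, the forecaster pictured H6 roughly midway between C6 and C4. It expected H6-C4 to be somewhat longer than H6-C6 because C4 would still have to pyramidalise. It reasoned that a reaction neither strongly uphill nor strongly downhill should put the transition state at the centre of the path.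

Now the calculation. The setting, unless another is named: electronic energy, ωB97M-V/def2-TZVP//B3LYP-D3(BJ)/def2-SVP, the gas phase, with a barrier measured from the complex of the two partners. How high is the climb? The calculation gives a barrier of 35.9 kcal/mol at ωB97M-V/def2-TZVP//B3LYP-D3(BJ)/def2-SVP in the gas phase, in electronic energy, above the complex of the two partners. The blind forecast of 33.0 kcal/mol for the barrier in electronic energy above the complex of the two partners at ωB97M-V/def2-TZVP//B3LYP-D3(BJ)/def2-SVP in the gas phase came out 2.9 kcal/mol too low. For the overall step, the computed path has a -3.3 kcal/mol reaction energy at ωB97M-V/def2-TZVP//B3LYP-D3(BJ)/def2-SVP in the gas phase, in electronic energy, between the minima at the two ends of the path. The path has a single stage, and its saddle point carries a single imaginary frequency of 958i cm-1.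

Next, the geometry around H6. At C6, the path opens with H6-C6 at 1.11 Å at the reactant end of the path and reaches H6-C6 at 1.26 Å at the transition state. The forecast of 1.30 Å for H6-C6 came out 0.04 Å too long, which counts as a hit. Over at C4, the path closes with H6-C4 at 1.10 Å at the product end of the path, and the optimised saddle point has H6-C4 at 1.53 Å at the transition state. The forecast of 1.45 Å for H6-C4 came out 0.08 Å too short, which counts as a hit.

Then H3. On the oxygen side the path has O3-H3 at 0.99 Å at the reactant end of the path and O3-H3 at 1.40 Å at the transition state. On the nitrogen side the saddle point has H3-N5 at 1.13 Å, and the path closes with H3-N5 at 1.01 Å at the product end of the path.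

The imaginary mode comes next. Of the stretching of the four forming and breaking bonds in the imaginary mode, O3-H3 makes up 36%, and of the stretching of the four forming and breaking bonds in the imaginary mode, H6-C4 makes up 29%. For the remaining two, of the stretching of the four forming and breaking bonds in the imaginary mode, H6-C6 makes up 21%, and of the stretching of the four forming and breaking bonds in the imaginary mode, H3-N5 makes up 14%.

On to the electrons. Bond orders are Wiberg bond orders in the IAO basis and charges are IAO charges, at B3LYP-D3(BJ)/def2-SVP. Which way does charge go between the partners? The gap from the HOMO of partner A to the LUMO of partner B at B3LYP-D3(BJ)/def2-SVP, 6.3 eV, is smaller than the gap from the HOMO of partner B to the LUMO of partner A at B3LYP-D3(BJ)/def2-SVP, 8.2 eV. At the saddle point, partner A has taken up 0.05 e of charge at the transition state, and partner B has given up 0.05 e of charge at the transition state. Atom by atom, C6 shows a charge of -0.05 e on C6 at the reactant end of the path and a charge of 0.05 e on C6 at the transition state.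

How far have the bonds come? The bond order of H6-C6 at the transition state, 0.59, is larger than that of O3-H3, 0.26. The bond order of H6-C4 at the transition state, 0.33, is smaller than that of H3-N5, 0.63. Between the heavy atoms, the saddle point has a C6-O3 bond order of 1.30 at the transition state and a C4-N5 bond order of 1.42. H6-C4 stands at 35% of its change in bond order, and H6-C6 stands at 37% of its change in bond order. H3-N5 stands at 65% of its change in bond order, and O3-H3 stands at 66% of its change in bond order. The four forming and breaking bonds have made 51% of their change in bond order on average. The blind forecast that the transition state would be central holds: this is a central transition state.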